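The forecaster in this case had the drawn structures, the bonds that change, and the level and medium of the calculation, and it was asked for a barrier, two lengths and the position of the transition state. It had no number from that calculation: no energy, no distance, no bond order. The step in question is `C/[CH:8]=[CH:4]/[CH2:5][O:12][c:3]1[cH:2][cH:13][c:10](-c2ccco2)[cH:7][cH:11]1>>C[C@H:8]([CH:4]=[CH2:5])[C@H:2]1[C:3](=[O:12])[CH:11]=[CH:7][C:10](c2ccco2)=[CH:13]1`. The step drawn here, read from left to right, is a Claisen-type [3,3]-sigmatropic rearrangement of an allyl vinyl or allyl aryl ether, sulfide or amine.

Read from the drawing, the reactant is an ether. O12 joins the ring carbon C3 to the methylene carbon C5, C5 is bonded to C4, C4 is double-bonded to C8, and C8 carries a methyl group. C2 is the ring carbon next to C3, and C10, across the ring from C3, carries a furan ring. Two changes define the step: C2-C8 forms and O12-C5 breaks. The drawn product has double bonds at C3-O12 and C5-C4, while C4-C8 drops to a single bond. In the product ring, C13-C10 and C7-C11 are drawn as double bonds, and C2 carries C8.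

The forecaster reasoned that the benzene ring would be sacrificed in the product, so that the step would be uphill. It expected part of that cost to be paid already at the transition state. The forecaster argued that the furan ring on C10 should lower the barrier only slightly. The methyl group on C8 was thought to add some cost at the forming bond. The forecaster concluded that one figure should weigh these effects against each other.

For the geometry, the forecaster pictured the breaking carbon-oxygen bond stretched past a normal single bond. C2-C8 was expected to remain long, and the methyl group on C8 should push that bond further out. Each of the two bonds was expected to stand about evenly between its two ends. The forecaster concluded that the transition state would lie in the middle of the path.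

The calculation connects `C/[CH:8]=[CH:4]/[CH2:5][O:12][c:3]1[cH:2][cH:13][c:10](-c2ccco2)[cH:7][cH:11]1` with `[CH2:5]=[CH:4][C@@H:8](C)[C@@H:2]1[CH:13]=[C:10](c2ccco2)[CH:7]=[CH:11][C:3]1=[O:12]`. The saddle point between them has a single imaginary frequency of 319i cm-1, and the path runs in one stage. C2, C3, O12, C5, C4 and C8 form the six-membered ring of the transition state, and these six atoms lie roughly as in the chair form of cyclohexane, not as in its boat form.

How high is the climb to this point? For the energies that enter here, the setting, unless another is named: electronic energy, ωB97X-D/def2-TZVP//B3LYP-D3(BJ)/def2-SVP, the gas phase, with a barrier measured from the minimum at the reactant end of the path. The calculation arrives at a 39.3 kcal/mol barrier in electronic energy above the minimum at the reactant end of the path at ωB97X-D/def2-TZVP//B3LYP-D3(BJ)/def2-SVP in the gas phase. The blind forecast of 32.0 kcal/mol for the barrier in electronic energy above the minimum at the reactant end of the path at ωB97X-D/def2-TZVP//B3LYP-D3(BJ)/def2-SVP in the gas phase lies 7.3 kcal/mol under the calculated value. The step closes with a reaction energy that comes to 13.0 kcal/mol in electronic energy between the minima at the two ends of the path at ωB97X-D/def2-TZVP//B3LYP-D3(BJ)/def2-SVP in the gas phase.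

The geometry of the two changing bonds comes next, beginning with the bond to the ether oxygen. The optimised structures have O12-C5 measuring 1.42 Å at the reactant end of the path and O12-C5 measuring 2.24 Å at the transition state. The forecast of 1.98 Å for O12-C5 is 0.26 Å shorter than the calculated value. On the forming side, the structures have C2-C8 measuring 1.58 Å at the product end of the path and C2-C8 measuring 2.25 Å at the transition state. The forecast of 2.30 Å for C2-C8 is 0.05 Å longer than the calculated value and counts as a hit.

Lengths alone leave open how far each bond has come. For that question, charges are IAO charges and bond orders are Wiberg bond orders in the IAO basis, at B3LYP-D3(BJ)/def2-SVP. The saddle point has a bond order of 0.34 for C2-C8 at the transition state and a bond order of 0.23 for O12-C5. Around the ring, the computed structure shows a bond order of 1.50 for C3-O12, a bond order of 1.58 for C5-C4 and a bond order of 1.36 for C4-C8. The ring bond beside the forming one has a bond order of 1.15 for C2-C3.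

The atoms of the breaking bond can be followed by their charges. For the oxygen atom the calculation has a charge of -0.33 e on O12 at the reactant end of the path and then a charge of -0.45 e on O12 at the transition state. For C5 it has a charge of -0.04 e on C5 at the reactant end of the path and then a charge of -0.17 e on C5 at the transition state.

The bond orders can also be set against their full change along the path. C2-C8 has made 37% of its change in bond order, and O12-C5 has made 76% of its change in bond order. At the transition state, C2-C8 is less advanced than O12-C5. Against the forecast that each bond would stand about midway, O12-C5 has gone further and C2-C8 less far. On average the two forming and breaking bonds stand at 57% of their change in bond order at the transition state. The blind forecast that the transition state would be central holds: this is a central transition state.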